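The exam question asks for the course of the reaction `CC[N:8]=[N+:3]=[N-:4].C1COC(C[C:9]#[CH:5])O1>>CC[n:8]1[n:3][n:4][cH:5][c:9]1CC1OCCO1`, from the reactant end to the product end, together with its barrier.

On the azide, N8 carries the ethyl group and is bonded to N3, which carries the formal positive charge and is bonded in turn to the terminal N4, which carries the formal negative charge. On the alkyne, C5 is the terminal carbon and bears a hydrogen, while C9 bears a methylene group. That methylene group leads to a ring of five atoms, two of them oxygen.

Two bonds form, N8-C9 and N4-C5. They join the two molecules through both ends of the azide chain and both carbons of the alkyne, and the product `CC[n:8]1[n:3][n:4][cH:5][c:9]1CC1OCCO1` carries a ring through N8, N3, N4, C5 and C9. N8-N3, N3-N4 and C9-C5 remain in that drawn product as links of the ring. The ethyl group stays on N8, the side chain stays on C9, and the hydrogen stays on C5, which places the ethyl group and the side chain on neighbouring ring atoms. As drawn, from left to right, this step is a 1,3-dipolar cycloaddition of an azide to an alkyne.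

For what comes next, energies are given in electronic energy at B3LYP-D3(BJ)/def2-SVP in the gas phase, unless something else is named, and a barrier is counted from the complex of the two partners. Also, the charges are IAO charges and the bond orders are of Wiberg's kind, in the IAO basis.

The atoms to watch along the path are N8 and C9 on one side and N4 and C5 on the other. In the calculation, the point at 25% of the stretch of the path in which the bonds change has an electronic energy at B3LYP-D3(BJ)/def2-SVP in the gas phase of 19.0 kcal/mol above the complex of the two partners, with 2.28 Å for N8-C9 (bond order 0.20), 2.21 Å for N4-C5 (0.25).

How high is the barrier? The climb comes out as a 19.3 kcal/mol barrier at B3LYP-D3(BJ)/def2-SVP in the gas phase, in electronic energy, above the complex of the two partners, beside a 23.9 kcal/mol barrier at ωB97M-V/def2-TZVP//B3LYP-D3(BJ)/def2-SVP in the gas phase, in electronic energy, above the complex of the two partners.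

Where does the transition state lie? The transition state comes at 30% of the stretch of the path in which the bonds change.

How far have the two forming bonds come there? The two forming bonds have made 21% of their change in bond order at the transition state, on average: by that measure (under 40% early, over 60% late) it is early; where it lies on the way, in per cent of the stretch, is another measure. The path runs in one stage.

The next atoms to look at are again N8, C9, N4 and C5. Next, the point at 51% of the stretch of the path in which the bonds change has an electronic energy at B3LYP-D3(BJ)/def2-SVP in the gas phase of 10.7 kcal/mol above the complex of the two partners, with 2.03 Å for N8-C9 (bond order 0.52), 1.85 Å for N4-C5 (0.68).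

The path goes on beyond the point at 51% of that stretch: the energy there is still 82.0 kcal/mol above the minimum at the product end of the path. The calculation gives a -71.3 kcal/mol reaction energy at B3LYP-D3(BJ)/def2-SVP in the gas phase, in electronic energy, between the minima at the two ends of the path.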